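`CCOC(=O)[C:7]1=[CH:5][C@@H:1]([SiH3:6])[CH:2]=[CH:3]1`

The silyl group sits on C1, a saturated ring carbon flanked by C5 and C2, and the ester group sits on C7, which is bonded to C5 and C3 and to neither C1 nor C2. The reaction as drawn is `CCOC(=O)[C:7]1=[CH:5][C@@H:1]([SiH3:6])[CH:2]=[CH:3]1>>CCOC(=O)[C:7]1=[CH:3][C@H:2]([SiH3:6])[CH:1]=[CH:5]1`. As drawn, from left to right, this step is a [1,5]-sigmatropic shift of a silyl group around a cyclopentadiene ring. Si6-C2 forms, Si6-C1 breaks, C1-C5 rises to a double bond and C3-C7 rises to a double bond, while C2-C3 drops to a single bond and C7-C5 drops to a single bond. On the product side the ester carbon C7 stands two bonds from C2, just as it stands two bonds from C1 on the reactant side.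

The forecaster reasoned that silicon would bridge C1 and C2 in a transition state with an anion-like ring. The forecaster judged this shift to be intrinsically easy because silicon was pictured as large and polarisable with a long and soft bond to carbon. It argued that the conjugated ester group should stabilise that anion-like ring and trim the barrier a little. The forecaster reasoned that the two sides were mirror images of one constitutional isomer. A thermoneutral step would be the result.

On energies, the level is ωB97M-V/def2-TZVP//B3LYP-D3(BJ)/def2-SVP in the gas phase and the energies are given in electronic energy, unless something else is named; a barrier is counted from the reactant at its lowest located minimum. The calculation gives a 12.2 kcal/mol barrier in electronic energy above the reactant at its lowest located minimum at ωB97M-V/def2-TZVP//B3LYP-D3(BJ)/def2-SVP in the gas phase. The blind forecast of 13.0 kcal/mol for the barrier in electronic energy above the reactant at its lowest located minimum at ωB97M-V/def2-TZVP//B3LYP-D3(BJ)/def2-SVP in the gas phase lies 0.8 kcal/mol over the calculated value and counts as a hit.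

The bare electronic energy is the first of several kinds of energy for this saddle point. Zero-point vibration brings a 12.0 kcal/mol barrier in electronic energy with zero-point energy above the reactant at its lowest located minimum at ωB97M-V/def2-TZVP//B3LYP-D3(BJ)/def2-SVP in the gas phase. Next comes an 11.5 kcal/mol barrier in enthalpy above the reactant at its lowest located minimum at ωB97M-V/def2-TZVP//B3LYP-D3(BJ)/def2-SVP in the gas phase. The following kind yields a 12.8 kcal/mol barrier in free energy (harmonic, 1 atm) above the reactant at its lowest located minimum at ωB97M-V/def2-TZVP//B3LYP-D3(BJ)/def2-SVP in the gas phase. Changing the standard state gives a 12.8 kcal/mol barrier in free energy (harmonic, 1 M) above the reactant at its lowest located minimum at ωB97M-V/def2-TZVP//B3LYP-D3(BJ)/def2-SVP in the gas phase. The treatment of low modes after Grimme gives each vibration an entropy between that of a harmonic oscillator and that of a free rotor, closer to the rotor the softer the vibration, while zero-point energy and enthalpy stay harmonic. That treatment yields a 12.6 kcal/mol barrier in free energy (low modes after Grimme, 1 atm) above the reactant at its lowest located minimum at ωB97M-V/def2-TZVP//B3LYP-D3(BJ)/def2-SVP in the gas phase. The other standard state gives a 12.6 kcal/mol barrier in free energy (low modes after Grimme, 1 M) above the reactant at its lowest located minimum at ωB97M-V/def2-TZVP//B3LYP-D3(BJ)/def2-SVP in the gas phase. Going from electronic energy to free energy (low modes after Grimme, 1 M) at B3LYP-D3(BJ)/def2-SVP in the gas phase moves the barrier, counted from the reactant at its lowest located minimum, by 0.4 kcal/mol, which counts as about the same.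

The count can also start where the path itself begins, which gives a 12.0 kcal/mol barrier in electronic energy above the minimum at the reactant end of the path at ωB97M-V/def2-TZVP//B3LYP-D3(BJ)/def2-SVP in the gas phase.

The path has a reaction energy of -0.1 kcal/mol in electronic energy between the minima at the two ends of the path at ωB97M-V/def2-TZVP//B3LYP-D3(BJ)/def2-SVP in the gas phase. The same path has a reaction energy of -0.1 kcal/mol in electronic energy between the minima at the two ends of the path at B3LYP-D3(BJ)/def2-SVP in the gas phase. The two sides have a reaction energy of 0.0 kcal/mol in electronic energy between the separate, relaxed molecules of the two sides at ωB97M-V/def2-TZVP//B3LYP-D3(BJ)/def2-SVP in the gas phase. The blind forecast of 0.0 kcal/mol for the reaction energy in electronic energy between the separate, relaxed molecules of the two sides at ωB97M-V/def2-TZVP//B3LYP-D3(BJ)/def2-SVP in the gas phase is exactly the calculated value and counts as a hit.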